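In `CC[C:5]#[N+:4][CH2-:6].CCS[CH:9]=[CH2:7]>>CCS[C@H:9]1[C:5](CC)=[N:4][CH2:6][CH2:7]1`, an ethyl group sits on C5 and an ethylthio group on C9.

The step drawn here, read from left to right, is a 1,3-dipolar cycloaddition of a nitrile ylide to an alkene.

What are the two molecules on the left? One, `[CH2-:6][N+:4]#[C:5]CC`, is the nitrile ylide. Its N4 carries a formal positive charge, and its C6 is a methylene end with a formal negative charge. The other, `[CH2:7]=[CH:9]SCC`, is the alkene, with a C9-C7 double bond and C7 as its methylene end.

What stands on the right? There is one molecule, `CCS[C@@H:9]1[CH2:7][CH2:6][N:4]=[C:5]1CC`. It has a five-membered ring of four carbons and one nitrogen. Read round the ring, the atoms run C5, N4, C6, C7, C9.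

Which bonds are new? Two bonds form: C5-C9 and C6-C7.

Which bonds are gone? No bond is lost outright. C9-C7 drops to a single bond. The carbon-nitrogen bond drawn triple in the ylide is drawn double in the ring.

What else differs between the two sides as drawn? The formal charges on N4 and C6 are absent in the product, which is neutral at every atom. C9 is a stereocentre in the product, drawn with one configuration.

The class is one in which two molecules become one; both reaction energies are differences between the separate, relaxed molecules of the two sides, product side less reactant side; the geometries, the harmonic frequencies and the energies all come from one level, B3LYP-D3(BJ)/def2-SVP in the gas phase.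

This step has an electronic reaction energy of -72.1 kcal/mol; with zero-point energy it stands at -65.7 kcal/mol: a correction of +6.4 kcal/mol.

Zero-point energy is what vibrations hold even at absolute zero; one molecule made from two has more vibrations than the two had together.

Whatever the class, over 22,029 computed steps in which two molecules become one, the largest with 28 non-hydrogen atoms, the middle one of the corrections is +4.5 kcal/mol; four in five stay between +3.4 kcal/mol and +5.6 kcal/mol; a step of an unknown class can go by this: add 4.5 kcal/mol to its electronic reaction energy, give or take 1.1 kcal/mol. That count is mostly of cycloadditions, though, and a whole class of any kind can lie outside its margin.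

For the 262 steps counted in this class alone the correction has a median of +6.1 kcal/mol and spans +5.6 kcal/mol to +6.6 kcal/mol in four cases of five; this step's own correction lies inside that range.

The class's rule gives a further step's reaction energy with zero-point energy as its electronic reaction energy plus 6.1 kcal/mol, give or take 0.5 kcal/mol, as far as that range reaches from the median; the two margins come from how far the corrections scatter; the error of the level itself is in neither.

For this step the count of molecules alone leads to -67.6 kcal/mol, the calculation to -65.7 kcal/mol: a gap of 1.9 kcal/mol, outside the count's margin of 1.1 kcal/mol.

The class's rule, worked likewise: -72.1 kcal/mol plus 6.1 kcal/mol gives -66.0 kcal/mol, 0.3 kcal/mol from the computed -65.7 kcal/mol, inside the class's margin of 0.5 kcal/mol; the nearer estimate is the class's.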